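`[Au+:6]<-1(<-[C:4](c2c(c(ccc2)Sc2nc(N)c(C#N)c(-c3occc3)c2C#[N:1])[NH2:7])#[C:5]1C)<-[C:2]1N(C=CN1c1c(C)cccc1C)c1c(cccc1C)C`

The organic partner is an aryl alkyne, C4-C5, bound side-on to Au6, with a methyl group on C5 and the amine N7 on the ring carbon beside the one holding C4. The step is drawn here: `[Au+:6]<-1(<-[C:4](c2c(c(ccc2)Sc2nc(N)c(C#N)c(-c3occc3)c2C#[N:1])[NH2:7])#[C:5]1C)<-[C:2]1N(C=CN1c1c(C)cccc1C)c1c(cccc1C)C>>[Au:6]([C:4]1c2cccc(c2[NH2+:7][C:5]=1C)Sc1nc(c(c(-c2occc2)c1C#[N:1])C#N)N)<-[C:2]1N(C=CN1c1c(cccc1C)C)c1c(C)cccc1C`. What happens here is the attack of an ortho heteroatom on an aryl alkyne bound to gold. At the start Au6 bears a dixylyl imidazolylidene carbene. The structures and energies come from OrbMol v2 (a neural network potential). By the drawing, C5-N7 forms while Au6-C5 breaks. The new ring is five-membered, built from C4, C5, N7 and the two ring carbons between C4 and N7. The complex is a cation with one charge, treated without a counterion.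

The forecaster had the drawing, the kind of step, the method and a note on the starting form, but no number. The forecaster reasoned that the aryl ring favoured positive character at C4, yet geometry decided the site, with N7 able to reach only C5 in the five-membered closure. It concluded that gold therefore had to slip toward C4 as N7 attacked, stretching Au6-C5 and bending the alkyne. The amine was judged a modest nucleophile, its lone pair being conjugated with the arene. The endo approach seemed strained, with N7 pivoting within the plane of the arene, which pointed to a moderate barrier. The forecaster weighed a strong gold-carbon bond at C4 against charge localised on a bare ammonium nitrogen and disrupted conjugation in the indole, and it expected only mild exothermicity. The saddle point was placed slightly early to central.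

OrbMol v2 imitates ωB97M-V/def2-TZVPD, and a small network trained at that level on like steps corrected the electronic energies. Zero-point energy is left out of the electronic energies. Counting starts at the starting minimum, in gas-phase electronic energy. The path crosses a saddle point 17.7 kcal/mol above the start. The path started from one starting conformer. On the barrier the forecaster said 13.0 kcal/mol, which is 4.7 kcal/mol too low. The second minimum sits 10.3 kcal/mol below the first. On end minus start the forecaster offered -7.0 kcal/mol, which is 3.3 kcal/mol too high. The end is an indole, with Au6 on C4, the methyl group on C5 and a charged N7 carrying H7. C5-N7 moves from 2.26 Å at the saddle point to 1.50 Å at the end. The forecast of 2.05 Å for C5-N7 in the transition state ended up 0.21 Å too short. Au6-C5 is 2.24 Å at the start, 2.73 Å in the transition structure and 3.07 Å at the end. For Au6-C5 in the transition structure the guess stood at 2.70 Å, 0.03 Å too short. At the saddle point Au6-C4 comes to 2.08 Å; it is 2.26 Å at the start and 2.04 Å at the end. At the start C4-C5 is 1.23 Å, at the saddle point 1.26 Å, at the end 1.34 Å. The angle Au6-C4-C5 is 73° at the start, 107° at the saddle point and 130° at the end. Here N1 is the nitrogen of the cyano group on the pyridine carbon beside the one holding sulfur. The distance H7···N1 passes from 3.5 Å through 2.3 Å at the transition state to 1.8 Å. Just this one step of the cycle was calculated.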